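`c1cc[cH:3][c:10](c1)-[c:2]1[cH:5]c(-c2ccc3c(cco3)c2OC)[n:9][n:4]1-[c:1]1[c:8](cc(C)c[cH:6]1)[CH3:7]`

Neighbours first, for this pyrazole with a phenyl ring on C2 and a methyl-bearing benzene ring on N4: `c1cc[cH:3][c:10](c1)-[c:2]1[cH:5]c(-c2ccc3c(cco3)c2OC)[n:9][n:4]1-[c:1]1[c:8](cc(C)c[cH:6]1)[CH3:7]`. The moving part is N4-C1, the bond from the pyrazole to that benzene ring. The benzofuran with its methoxy group sits on the far carbon of the pyrazole, bonded to N9, with C5 between that carbon and C2. Of the four atoms beside the axis, C8 bears a methyl group, C6 bears a hydrogen, C2 bears an aryl ring and N9 is bare. The step is the passage of two joined aromatic rings through a common plane. In the flat form C2 lines up with C6, and N9 with C8. Both energies and geometries were taken from OrbMol v2, which is a neural network potential.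

The forecaster took the turn through the flat form in which each ring edge met its easier partner. The methyl on C8 sliding past N9 looked mild, as that nitrogen carried only an in-plane lone pair, though H7 was still going to be pressed. The harder contact was judged to be C6 and H6 passing the phenyl ring on C2, eased as that phenyl turned almost perpendicular to the pyrazole and offered its face, with H6 pointing at C10 and the pi cloud. Splayed exocyclic angles at N4 and C2 were counted as further relief, and weak conjugation between the rings as a little given back. The opposite flat form, methyl against phenyl, was set aside as far worse and off the path. The barrier was therefore pinned mainly on the H6 and phenyl contact, with the methyl adding a smaller share, and the total was judged moderate. For the start, the forecaster reasoned that methyl and phenyl pushed the rings well out of plane, while offset stacking of the phenyl and aryl rings kept the twist steep but short of perpendicular.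

Now the calculation. The zero is the starting minimum, in gas-phase electronic energy. The turn costs a 9.4 kcal/mol barrier. The path was followed from one starting conformer. The guess for the barrier, 6.5 kcal/mol, ended up 2.9 kcal/mol too low. The potential mimics ωB97M-V with def2-TZVPD. The end lies at 0.1 kcal/mol against the start, which counts as level.

Geometry along the turn comes next. The twist about N4-C1 is about 65° at the outset, 1° at the top and about 60° at the finish. The guess for the twist at the start, 67°, lay about 2° too wide. The dihedral angle C2-N4-C1-C8 measures 178° at the top. At the top N4-C1 comes to 1.44 Å; it is 1.43 Å at the outset and 1.43 Å at the finish.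

Then the contacts. At the top, where C2 meets C6, C10···H6 is down to 2.22 Å. Where N9 passes C8, the nearest approach is N9···H7 at 2.48 Å. The group joined through C2-C10 turns as well. A second flat form, C2 beside C8, was left out.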